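`C[C:2]#[N+:7][CH2-:8].C[C:4]1=[CH:6]C(=O)OC1=O>>C[C:2]1=[N:7][CH2:8][C@H:6]2C(=O)OC(=O)[C@@:4]12C`

`[CH:2]#[N+:7][CH2-:8].C[C:4]1=[CH:6]C(=O)OC1=O>>C[C@@:4]12C(=O)OC(=O)[C@@H:6]1[CH2:8][N:7]=[CH:2]2`

Taken from left to right as drawn, each of the two reactions is a 1,3-dipolar cycloaddition of a nitrile ylide to an alkene.

The methyl member and the hydrogen member have the same alkene on the left-hand side: a five-membered ring of four carbon atoms and one oxygen atom, with the double bond C4-C6 between two ring carbons and a methyl group on C4. Its partner on that side is the nitrile ylide, in which C2 is joined to N7 by a triple bond, N7 carries a formal positive charge and the methylene end C8 a formal negative charge. The right-hand side of each reaction is one molecule, with two bonds that the left-hand side lacks: the new bonds C2-C4 and C8-C6. They close a new five-membered ring of C2, N7, C8, C6 and C4, which shares C4 and C6 with the ring of the alkene. C4-C6 drops to a single bond. The triple bond between C2 and N7 appears as a double bond in the new ring, and the formal charges are gone. The one group that changes is the group on C2: a methyl group in the methyl member, a hydrogen atom in the hydrogen member. On each side it sits directly on C2, an atom whose bonds change: on the left-hand side at the terminus of the triple bond, on the right-hand side on the ring carbon that carries the bond to C4 and the double bond to N7.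

Reactants and products keep the structures optimised at B3LYP-D3(BJ)/def2-SVP, where their harmonic frequencies are computed as well; for both members the reaction energy is taken between the separate, relaxed molecules of the two sides, right-hand side less left-hand side; lower means further towards the negative; at 1.0 kcal/mol or less apart, two reaction energies are too close to call; neither the level nor the medium changes: each number is a reaction energy at B3LYP-D3(BJ)/def2-SVP in the gas phase; free energy is meant at 298.15 K, with each molecule as an ideal gas at 1 atm; a product that is one molecule has less free motion than the two reactants had, and only the free energy counts that loss of entropy.

For the reaction energy in electronic energy the calculation returns -69.5 kcal/mol for the methyl member and -66.7 kcal/mol for the hydrogen member, so that the methyl member lies 2.8 kcal/mol lower.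

Taken in free energy, the reaction energy is -50.0 kcal/mol in the methyl member's case and -47.4 kcal/mol in the hydrogen member's; the difference comes to 2.6 kcal/mol, and the lower value belongs to the methyl member.

The difference, the hydrogen member's reaction energy less the methyl member's, is itself a reaction energy: that of a formal exchange, the hydrogen member's reaction run forwards and the methyl member's run backwards.

The step from electronic energy to free energy changes the reaction energy of the methyl member by +19.5 kcal/mol and that of the hydrogen member by +19.3 kcal/mol; that takes the difference from +2.8 kcal/mol to +2.6 kcal/mol: a change of 0.2 kcal/mol.

For 328 counted pairs from 315 reactions of the class, 0.5 kcal/mol is the median size of a difference's change, 19.5 kcal/mol that of a reaction energy's shift; in eight pairs out of ten the change is 0.9 kcal/mol or less; ranking is possible in electronic energy for 225 pairs: in free energy the ranking comes out the same in 198, opposite in none, too close to call in 27; the pairs counted for the class include this pair.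

Looking ahead to the next pair of this class, carry the difference in electronic energy over unchanged; eight times out of ten the difference in free energy lies within 0.9 kcal/mol of that; of the 225 ranked pairs the ranking survives in 198; a difference changes by 0.5 kcal/mol in the median, a reaction energy on its own shifts by 19.5 kcal/mol: at least twice as much; the counts compare one setting with the other and give no verdict on the harmonic treatment.

This pair: a change of 0.2 kcal/mol in the difference, within the 0.9 kcal/mol that covers eight pairs in ten; the ranking is the same both times: the methyl member lies lower in electronic energy and in free energy.

How often such an estimate holds was counted on some computed cases of the class; for further cases it may hold less often.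

On the same geometries the more reliable ωB97M-V/def2-TZVP gives electronic reaction energies of -76.5 kcal/mol for the methyl member and -73.4 kcal/mol for the hydrogen member.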